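`[CH2:1]=[S+:8][O-:4].C/[CH:5]=[CH:9]\c1cccnc1>>C[C@@H:5]1[CH2:1][S:8][O:4][C@@H:9]1c1cccnc1`

`[CH2:1]=[S+:8][O-:4].C/[CH:5]=[CH:9]\C(F)(F)F>>C[C@H:5]1[CH2:1][S:8][O:4][C@H:9]1C(F)(F)F`

The two reactions shown share their class: either one, taken from left to right as drawn, is a 1,3-dipolar cycloaddition of a sulfine (a thiocarbonyl oxide) to an alkene.

The single change between the two structures is the group on C9: the 3-pyridyl member has a 3-pyridyl ring there, bonded through a ring carbon, and the trifluoromethyl member has a trifluoromethyl group, bonded through its carbon. On the left-hand side of each reaction stand two separate molecules. One is the sulfine, in which C1 is a methylene carbon double-bonded to S8, and S8 carries a formal positive charge and is singly bonded to O4, which carries a formal negative charge. The other is an alkene with a double bond between C5 and C9, a methyl group on C5 and the varied group on C9. On the right-hand side stands one neutral molecule, a five-membered ring that runs C1, S8, O4, C9, C5 and back to C1. Two bonds form, C1-C5 and O4-C9. C1-S8 drops to a single bond, and C5-C9 drops to a single bond. The varied group sits directly on C9, an atom whose bonds change: on the left-hand side C9 is an alkene carbon, and on the right-hand side it is the ring carbon bonded to O4 and C5.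

Only the level changes; the reaction energies stay electronic and in the gas phase; the four numbers rest on the structures optimised at B3LYP-D3(BJ)/def2-SVP; either member's reaction energy is a difference between the separate, relaxed molecules of the two sides: right-hand side less left-hand side; lower means further towards the negative; at 1.0 kcal/mol or less apart, two reaction energies are too close to call. At M06-2X/def2-TZVP the 3-pyridyl member shows a reaction energy of -37.2 kcal/mol, the trifluoromethyl member one of -37.0 kcal/mol, 0.2 kcal/mol from each other: no lower member is named. The reaction energies at ωB97M-V/def2-TZVP are -36.5 kcal/mol (the 3-pyridyl member) and -35.3 kcal/mol (the trifluoromethyl member), so that the 3-pyridyl member lies 1.2 kcal/mol lower. The trifluoromethyl member's reaction energy less the 3-pyridyl member's equals the energy of an exchange on paper, in which the trifluoromethyl member's reaction runs forwards and the 3-pyridyl member's backwards. Between M06-2X/def2-TZVP and ωB97M-V/def2-TZVP the shifts in reaction energy are +0.7 kcal/mol for the 3-pyridyl member, +1.7 kcal/mol for the trifluoromethyl member; the difference was +0.2 kcal/mol and becomes +1.2 kcal/mol: a change of 1.0 kcal/mol. The count for this class covers 495 pairs built from 378 reactions: a pair's difference changes by a median of 0.3 kcal/mol, against 0.6 kcal/mol for a reaction energy alone, both as sizes; in eight pairs out of ten the change is 0.8 kcal/mol or less; of 368 pairs with a lower member at M06-2X/def2-TZVP, that member is still the lower at ωB97M-V/def2-TZVP in 346, the other one in none, and the call is too close in 22; the pairs counted for the class include this pair. If a pair is a new one of this class, estimate the difference at ωB97M-V/def2-TZVP by the one at M06-2X/def2-TZVP; eight times out of ten the two lie within 0.8 kcal/mol; in 346 of the 368 ranked pairs the lower member stays the same; one reaction energy alone shifts by 0.6 kcal/mol in the median, at least double the 0.3 kcal/mol of a difference; what is measured is the change of level, not the error of either level. For this pair the rule is off by 1.0 kcal/mol, a miss outside the 0.8 kcal/mol that covers eight pairs in ten; the call is too close at M06-2X/def2-TZVP; at ωB97M-V/def2-TZVP the lower reaction energy belongs to the 3-pyridyl member.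

How often such an estimate holds was counted on some computed cases of the class; for further cases it may hold less often.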